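For the step `C[C:4](=[O:9])[C:3](c1ccncc1)=[C:2]=[O:5].C[C:8](C(F)(F)F)=[O:7]>>C[C:4]1=[C:3](c2ccncc2)[C:2](=[O:5])[O:7][C@@:8](C)(C(F)(F)F)[O:9]1`, what are the barrier, the lengths of the two forming bonds at the transition state and the position of that transition state along the path?

The forecaster pictured the oxoketene as a four-atom unit running from O9 through C4 and C3 to C2, with the ketone carbonyl, C8 and O7, as the two-atom unit. The step drawn here, read from left to right, is a [4+2] cycloaddition of an alpha-oxoketene with a carbonyl compound to a 1,3-dioxin-4-one. Partner A is `C[C:4](=[O:9])[C:3](=[C:2]=[O:5])c1ccncc1`, which bears C2, C3, C4, O5 and O9, and partner B is `C[C:8](=[O:7])C(F)(F)F`, which bears O7 and C8.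

The product `C[C:4]1=[C:3](c2ccncc2)[C:2](=[O:5])[O:7][C@@:8](C)(C(F)(F)F)[O:9]1` holds a six-membered ring. Two bonds form, O9-C8 and C2-O7. C4-C3 rises to a double bond. O9-C4 drops to a single bond, and so do C3-C2 and C8-O7.

The forecaster reasoned that O7 would attack the central ketene carbon C2 and that O9 would attack C8. It judged C2 strongly electrophilic, and it reasoned that the lone pair of O7 could reach that carbon in the plane of the ketene with no twisting. The forecaster expected this in-plane approach to ease the electronic part of the barrier, and it expected an entropic cost on top because two molecules combine into one. The forecaster expected the trifluoromethyl group to make C8 a good acceptor for O9, but it also thought the same group would dull the donor ability of O7. The forecaster expected C2-O7 to be the more advanced bond at the transition state, with O9-C8 trailing it. The forecaster pictured both bonds well on their way with the ring still open, and it expected the transition state to sit midway between reactants and product.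

The saddle point of the step has a single imaginary frequency of 172i cm-1. The optimised structure has an O9-C8 distance of 2.10 Å at the transition state. The forecast of 2.15 Å for O9-C8 was 0.05 Å too long, which counts as a hit. At the other ring closure the same structure shows a C2-O7 distance of 2.08 Å. The forecast of 1.85 Å for C2-O7 was 0.23 Å too short. Next along the path come an O9-C8 distance of 1.42 Å at the product end of the path and a C2-O7 distance of 1.38 Å.

For the progress of the bonds, the bond orders are of Wiberg's kind, in the IAO basis and the charges are IAO charges, at B3LYP-D3(BJ)/def2-SVP. The saddle point carries O9-C8 with a bond order of 0.20 at the transition state and C2-O7 with a bond order of 0.21. The two forming bonds have made 21% of their change in bond order on average. The blind forecast that the transition state would be central does not hold: the transition state is early. The path runs in one stage, and the saddle point has a synchronicity of 0.99 at the transition state.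

Energies come next. Unless something else is named, an energy here is a free energy (harmonic, 1 atm) at ωB97M-V/def2-TZVP on geometries from B3LYP-D3(BJ)/def2-SVP in the gas phase, and a barrier is counted from the separated molecules. The electronic distortion energy of partner B at B3LYP-D3(BJ)/def2-SVP in the gas phase, 4.2 kcal/mol, is smaller than that of partner A, 14.6 kcal/mol. Against that distortion stands an electronic interaction energy of -17.6 kcal/mol between the two distorted partners at the transition state at B3LYP-D3(BJ)/def2-SVP in the gas phase. The step as a whole has a reaction energy of -11.9 kcal/mol in free energy (harmonic, 1 atm) between the separate, relaxed molecules of the two sides at ωB97M-V/def2-TZVP//B3LYP-D3(BJ)/def2-SVP in the gas phase.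

Now the height of the barrier. On the geometries optimised at B3LYP-D3(BJ)/def2-SVP, the saddle point's and those of the minima on both sides, the barrier in free energy (harmonic, 1 atm) above the separated molecules in the gas phase comes to 16.4 kcal/mol at B3LYP-D3(BJ)/def2-SVP, 23.7 kcal/mol at B3LYP/6-31G(d), 21.8 kcal/mol at M06-2X/6-311+G(d,p), 23.4 kcal/mol at M06-2X/def2-TZVP and 20.8 kcal/mol at ωB97M-V/def2-TZVP. The blind forecast of 22.0 kcal/mol for the barrier in free energy (harmonic, 1 atm) above the separated molecules at ωB97M-V/def2-TZVP//B3LYP-D3(BJ)/def2-SVP in the gas phase was 1.2 kcal/mol too high, which counts as a hit.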